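Let us put the step on the board and read it from left to right: `[O-][N+](=O)[c:2]1cc(c(F)[cH:4][cH:1]1)NC(c1cn(c2c(c(c(cc2c1=O)F)N1C[C@H](C)NCC1)F)CC)=O.[CH3:8]>>N1[C@@H](C)CN(c2c(c3n(cc(c(c3cc2F)=O)C(NC2C(F)=[CH:4][C@H:1]([C:2](C=2)[N+](=O)[O-])[CH3:8])=O)CC)F)CC1`.

The forecaster thought first that the methyl radical would attack the ring bearing the nitro group and the fluorine. The cost should be the ring's aromatic stabilisation, and the new carbon-carbon bond should repay part of it.

Before we go on with that reasoning, we mark what the drawing itself gives us. C8 is the methyl carbon, and C1-C8 is the bond that forms. In the product, C2-C1 and C1-C4 are drawn as single bonds, and the unpaired electron is drawn on C2, the carbon with the nitro group.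

Back to the forecast. The forecaster reasoned that the unpaired electron would spread over the ring and that the nitro group would share the spin density. It reasoned too that the methyl radical would be mildly nucleophilic and that the electron-poor ring would accept some charge from it. The amide nitrogen and the fluorine should have smaller effects. The forecaster expected these influences to bring the barrier below that of an unactivated benzene ring, though some twisting of the nitro group might offset part of that. The forecaster also expected an early transition state, and with it a forming bond that should stay long, well beyond a normal single bond.

Now we turn to what the calculation holds.

The step is an addition of a small carbon radical to a ring carbon of a six-membered aromatic ring.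

A word on the convention: barriers count from the isolated molecules, as gas-phase electronic energy.

The source of geometries and energies is the neural network potential OrbMol v2.

How high is the climb? The calculation returns a 7.0 kcal/mol barrier. The barrier rests on a single initial conformer.

The blind guess of 6.5 kcal/mol for the barrier lies 0.5 kcal/mol under the calculated value.

For the step as a whole we have a -21.3 kcal/mol reaction energy between the separated, relaxed molecules of both sides. At this level the new bond more than repays the lost aromatic stabilisation, so the guess of a partial repayment did not hold for the whole step.

Next we go to the geometry around C1, setting the pictures side by side. Take C2-C1, with C2-C1 measuring 1.38 Å at the path's start, a C2-C1 distance of 1.40 Å at the saddle and a C2-C1 distance of 1.50 Å at the end of the path.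

On the other side of C1, the optimised structures show C1-C4 at 1.39 Å at the reactant end of the path, a C1-C4 distance of 1.41 Å at the saddle point and a C1-C4 distance of 1.50 Å in the path's last minimum.

That leaves the new bond on our board. The product has a C1-C8 distance of 1.54 Å at the product end, and the saddle point has C1-C8 at 2.25 Å in the transition state.

The guess of 2.30 Å for C1-C8 is 0.05 Å longer than the calculated value. The potential imitates ωB97M-V with def2-TZVPD. The energy of the separated reactants was raised by four tenths of a kcal/mol, a shift fitted to DFT on steps of this kind.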